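Bonds to make and to break, for `COC(=O)[C:2]#[N+:1][N-:7]C.C=[C:8]=[CH2:9]>>C=[C:8]1[C:2](C(=O)OC)=[N:1][N:7](C)[CH2:9]1`: C2-C8 and N7-C9 are the two to make, and nothing comes apart outright. Two multiple bonds change instead: C2-N1, a triple bond in `C[N-][N+]#CC(=O)OC`, drops to a double bond, and C8-C9 drops to a single bond.

Take the first partner, `C[N-:7][N+:1]#[C:2]C(=O)OC`. It holds a chain of three atoms, C2, N1 and N7, with a formal plus on N1 and a formal minus on N7. C2 carries the methyl ester group, N7 carries a methyl group, and N1 carries no substituent. The two ends of that chain, C2 and N7, are the atoms that take the new bonds.

The second partner, `C=[C:8]=[CH2:9]`, is allene: three carbons in a row, joined by two double bonds. C8 is the central carbon, C9 is one methylene end, and the other methylene end bears no label. Which of the two double bonds reacts, and which way round does it go on? The product as drawn answers that: C8-C9 is the double bond that reacts, C8 bonds to C2, and C9 bonds to N7. The other double bond stays in place, so the product `C=[C:8]1[CH2:9][N:7](C)[N:1]=[C:2]1C(=O)OC` has a methylene group double-bonded to C8 outside the ring. Reading round that ring gives five atoms: C2, N1, N7, C9 and C8. C2 still bears the ester group and is double-bonded to N1; N7 still bears its methyl group and is single-bonded to N1; C9 is now a ring methylene between N7 and C8. The formal charges of the chain are gone, and every atom in the product is neutral as drawn.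

Both new bonds belong to the same step. At the transition state the reacting atoms form a ring of five atoms.

No structure was relaxed in a solvent: each number there rests on single points at the gas-phase geometries and is set against the gas phase; energies are electronic, at B3LYP-D3(BJ)/def2-SVP, the barrier counted from the complex of the two partners; 0.5 kcal/mol or less counts as about the same. The calculation finds a barrier of 11.6 kcal/mol in the gas phase for this step. Acetonitrile raises the barrier by 0.6 kcal/mol in the conductor-like model and raises it by 0.6 kcal/mol in SMD. Toluene raises the barrier by 0.4 kcal/mol in the conductor-like model and raises it by 0.4 kcal/mol in SMD: both count as about the same as in the gas phase. Between the two solvents in the conductor-like model the barrier differs by 0.2 kcal/mol, which counts as about the same. The charges are IAO charges. The labelled atoms are C2, N1 and N7 of the chain and C8 and C9 of the allene: C2-C8 and N7-C9 form, C2-N1 drops to a double bond, and C8-C9 drops to a single bond. Signs aside, the labelled atoms bear 0.25 e less charge at the transition state than at the reactant end of the path. Take 100 steps computed alike whose labelled atoms bear over 0.10 e less charge, signs aside, at the transition state: acetonitrile in the conductor-like model lowers the barrier in 31 of them, leaves it about the same in 37 and raises it in 32; this step is among the 32 with the higher barrier; in SMD acetonitrile raises this step's barrier.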